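The bonds to be made and broken stand in `C[C@@H:2]1[CH:5]=[C:9](C2CCC2)[O:8]1>>C/[CH:2]=[CH:5]/[C:9](C1CCC1)=[O:8]`: O8-C2 breaks, and no new bond forms between atoms that were unbonded in the reactant. As drawn, from left to right, this step is a four-electron ring opening of a 2H-oxete. The four ring atoms of the reactant are C2, C5, C9 and O8, with a double bond between C5 and C9. C2 is a stereocentre carrying a methyl group and a hydrogen, C5 carries a hydrogen, and C9 carries a cyclobutyl group. The product is a cyclobutyl ketone whose carbonyl carbon, C9, is attached to a carbon-carbon double bond. O8-C9 rises to a double bond, and C9-C5 drops to a single bond. C5-C2 rises to a double bond, drawn trans, with the methyl group on C2 opposite C9 on C5. C2 is no stereocentre in the product. The zero of every barrier is the reactant at its lowest located minimum; the level is B3LYP-D3(BJ)/def2-SVP throughout, and the kind of energy is electronic; the structures are the gas-phase ones throughout, and a solvent model is laid on them in single-point calculations. For this step the calculation gives a barrier of 22.7 kcal/mol in a conductor-like polarizable continuum model of acetonitrile and of 23.0 kcal/mol in the SMD (solvation model based on density) continuum model of acetonitrile, a shift of +0.3 kcal/mol with the change of model. Looking at all 318 counted steps of this class, the shift of the barrier has +0.3 kcal/mol as its median and +0.1 kcal/mol to +0.5 kcal/mol as the span of eight in ten; this step, itself counted, lies within that span. Where a further step of this class comes in, add 0.3 kcal/mol to the value in the conductor-like model of acetonitrile, and the result estimates that step's barrier in the SMD model of acetonitrile, the margin being 0.2 kcal/mol, the span's greatest distance from the median; the margin is as wide as the shift scatters in the class and says nothing of a model's accuracy; the margin of this class is larger than half of its median shift (0.2 kcal/mol against 0.3 kcal/mol): in eight of ten counted steps the barrier shifts the same way, by +0.1 kcal/mol at one end and +0.5 kcal/mol at the other. For the step at hand, 22.7 kcal/mol plus 0.3 kcal/mol gives 23.0 kcal/mol, the very value computed in the SMD model of acetonitrile, to the tenth; had nothing been added, 0.3 kcal/mol would lie between the two.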